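The question is which way round the nitrone `C=CC[N+](=C)[O-]` adds across the triple bond of `C#COC`, and what barrier each orientation has.

In `C=CC[N+:4](=[CH2:8])[O-:6]` the reacting atoms run C8, N4, O6. C8 is a bare methylene end, double-bonded to N4. N4 carries the allyl group and the formal positive charge, and O6 is bonded only to N4 and carries the formal negative charge. In `CO[C:5]#[CH:3]` the triple bond joins C5 and C3. C5 carries the methoxy group, and C3 carries only a hydrogen.

Two orientations are open. On the path called substituted carbon at oxygen, C8-C3 and O6-C5 form, giving `C=CC[N:4]1[CH2:8][CH:3]=[C:5](OC)[O:6]1`, with C5 and its methoxy group next to the ring oxygen. On the path called substituted carbon at carbon, C8-C5 and O6-C3 form, giving `C=CC[N:4]1[CH2:8][C:5](OC)=[CH:3][O:6]1`, with C5 bonded to C8. On both paths two bonds form, C8-N4 drops to a single bond and C5-C3 drops to a double bond. The reacting atoms form a ring of five atoms at the transition state of each path.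

The forecaster reasoned that the oxygen of the methoxy group would push electron density onto the far carbon, C3, and make it the nucleophilic end of the alkyne. The forecaster thought that C8 would be the electrophilic end of the nitrone. O6 should be its nucleophilic end, and C5 should accept density from an oxygen partner. The forecaster expected that the filled orbital of the alkyne and the empty orbital of the nitrone would give the strongest interaction. That pairing should match C3 with C8 and C5 with O6. The forecaster judged the other orientation to be electronically mismatched. The forecaster expected that the substituted carbon at oxygen path would lie clearly below the other, by more than a marginal amount.

For the energies, the level is ωB97M-V/def2-TZVP//B3LYP-D3(BJ)/def2-SVP in the gas phase and the energies are given in electronic energy, unless something else is named; a barrier is counted from the separated molecules. The blind forecast that the substituted carbon at oxygen path would have the lower barrier holds: the barrier in electronic energy above the separated molecules at ωB97M-V/def2-TZVP//B3LYP-D3(BJ)/def2-SVP in the gas phase on the substituted carbon at carbon path, 13.6 kcal/mol, is higher than that on the substituted carbon at oxygen path, 10.1 kcal/mol. As for the width of the gap, the blind forecast of 3.0 kcal/mol for the gap by which the substituted carbon at oxygen path would lie below the other, both barriers taken in electronic energy above the separated molecules at ωB97M-V/def2-TZVP//B3LYP-D3(BJ)/def2-SVP in the gas phase, came out 0.5 kcal/mol too small, which counts as a hit.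

To follow the forming bonds, by bond order is meant the Wiberg bond order in the IAO basis, at B3LYP-D3(BJ)/def2-SVP. In the one orientation, C8-C3 has covered 32% of the way to its product bond order at the transition state of the substituted carbon at oxygen path, and O6-C5 has covered 23% of the way to its product bond order. In the other orientation, C8-C5 has covered 35% of the way to its product bond order at the transition state of the substituted carbon at carbon path, and O6-C3 has covered 25% of the way to its product bond order.

Between the two computed transition states, the substituted carbon at oxygen path is favoured over the substituted carbon at carbon path, of the paths computed, and the barrier in electronic energy above the separated molecules at ωB97M-V/def2-TZVP//B3LYP-D3(BJ)/def2-SVP in the gas phase of the substituted carbon at carbon path lies 3.5 kcal/mol above that of the substituted carbon at oxygen path. On their character, the transition state is early in both paths, and the two paths are about the same in the mean share of their change in bond order that the two forming bonds have made and the synchronicity, all at the transition state.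

The two products differ in the place of the methoxy group on the ring, and the reaction energy in electronic energy between the separate, relaxed molecules of the two sides at ωB97M-V/def2-TZVP//B3LYP-D3(BJ)/def2-SVP in the gas phase on the substituted carbon at carbon path, -55.1 kcal/mol, is higher than that on the substituted carbon at oxygen path, -61.5 kcal/mol. A final comparison uses the energies of the geometry calculation itself: the barrier in electronic energy above the separated molecules at B3LYP-D3(BJ)/def2-SVP in the gas phase on the substituted carbon at oxygen path, 5.0 kcal/mol, is lower than that on the substituted carbon at carbon path, 8.6 kcal/mol.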